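Which bonds change between the labelled atoms in `COC(=O)Oc1cn[c:5]([N:7]=[N+:6]=[N-:3])[n:4]c1>>COC(=O)Oc1cn[c:5]2[n:7][n:6][n:3][n:4]2c1`? The step drawn here, read from left to right, is an azide-tetrazole ring closure. One bond has to be made, N4-N3, and none has to be broken. The reactant `COC(=O)Oc1cn[c:5]([N:7]=[N+:6]=[N-:3])[n:4]c1` is a pyrimidine, a six-membered ring with two nitrogens, both bonded to C5; N4 is one of them. C5 also bears the azide chain, which runs from N7 through N6, with its formal positive charge, to N3, with its formal negative charge. The ring carbon across from C5 carries a methyl carbonate group through oxygen. The new bond joins the end of the chain to the ring nitrogen N4, and C5, N7, N6, N3 and N4 make up a five-membered ring. In the product `COC(=O)Oc1cn[c:5]2[n:7][n:6][n:3][n:4]2c1` this ring shares C5 and N4 with the six-membered ring. N4 has three ring bonds there, and the two formal charges are gone. C5-N7, drawn single in the azide, gains double-bond character, and N7-N6, drawn double there, loses double-bond character. N6-N3, drawn double in the azide, is a bond of the new ring in the product. All barriers rest on electronic energies from B3LYP-D3(BJ)/def2-SVP; nothing was optimised in a solvent model: the gas-phase geometries are kept, and the energy in such a model is computed on them as they are; the zero of every barrier is the reactant at its lowest located minimum. For this step the calculation gives a barrier of 25.1 kcal/mol in the gas phase and of 23.9 kcal/mol in a conductor-like polarizable continuum model of acetonitrile: the change of medium shifts the barrier by -1.2 kcal/mol. With 414 steps of this class counted, this change of medium moves the barrier by -1.2 kcal/mol in the median; -1.8 kcal/mol to -0.5 kcal/mol covers eight of ten steps; this step is one of the counted; it lies within that span. If a further step of this class is in question, the estimate of the barrier in the conductor-like model of acetonitrile is the value in the gas phase less 1.2 kcal/mol, plus or minus 0.7 kcal/mol (so far does the span reach from its median); the margin speaks of the shift alone and leaves open whether the continuum model is right; at 0.7 kcal/mol the margin is over half of the median's 1.2 kcal/mol: the rule says which way the barrier shifts rather than how far. For the step at hand, 25.1 kcal/mol less 1.2 kcal/mol gives 23.9 kcal/mol, the very value computed in the conductor-like model of acetonitrile, to the tenth; without the 1.2 kcal/mol of the rule the gap is 1.2 kcal/mol.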